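The cyano member is drawn as `N#C[C:6]1=[CH:8][CH:9]=[CH:1]C1.C[C:3]#[C:2]C#N>>C[C:3]1=[C:2](C#N)[C@@:6]2(C#N)C[C@@H:1]1[CH:9]=[CH:8]2`. Its ring partner `N#C[C:6]1=[CH:8][CH:9]=[CH:1]C1` is a five-membered ring with a cyano group on C6, and its alkyne `C[C:3]#[C:2]C#N` has a cyano group on C2 and a methyl group on C3. The methyl member starts from `C[C:6]1=[CH:8][CH:9]=[CH:1]C1`, with a methyl group on C6, and meets the same alkyne. The diene of the ring runs from C6 through C8 and C9 to C1, and a methylene group closes the ring between C1 and C6. Two bonds form, C6-C2 and C1-C3. C8-C9 rises to a double bond, while C6-C8 and C9-C1 drop to single bonds and C2-C3 drops from a triple to a double bond. The varied group therefore sits directly on a reacting atom. In the product `C[C:3]1=[C:2](C#N)[C@:6]2(C#N)[CH:8]=[CH:9][C@H:1]1C2`, as in `C[C:3]1=[C:2](C#N)[C@@:6]2(C)[CH:8]=[CH:9][C@@H:1]1C2`, C6 is a bridgehead with four carbon neighbours. In the cyano member both ends of C6-C2 carry a cyano group; in the methyl member, C2 carries the only cyano group of that pair.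

The forecaster reasoned that an electron-poor alkyne would make the barrier depend mainly on how high the occupied frontier orbital of the diene lay. It reasoned that a methyl group on C6 would raise that orbital and that a cyano group would lower it. The forecaster also argued that two cyano groups on neighbouring carbons would be unfavorable in the forming bond. The forecaster concluded that the methyl member would have the lower barrier, and it guessed the size of the gap.

Now the barriers. Unless something else is named, barriers are counted from the separated molecules and given in electronic energy, in the gas phase, at ωB97M-V/def2-TZVP//B3LYP-D3(BJ)/def2-SVP. The blind forecast that the methyl member would have the lower barrier holds: the barrier in electronic energy above the separated molecules at ωB97M-V/def2-TZVP//B3LYP-D3(BJ)/def2-SVP in the gas phase for the cyano member, 22.7 kcal/mol, is higher than that for the methyl member, 19.0 kcal/mol. On the size of the gap, the blind forecast of 2.5 kcal/mol for the gap by which the methyl member would lie below the other, both barriers taken in electronic energy above the separated molecules at ωB97M-V/def2-TZVP//B3LYP-D3(BJ)/def2-SVP in the gas phase, came out 1.2 kcal/mol too small, which counts as a hit. In the calculation, the barrier in electronic energy above the separated molecules at ωB97M-V/def2-TZVP//B3LYP-D3(BJ)/def2-SVP in the gas phase of the cyano member lies 3.7 kcal/mol above that of the methyl member.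

The transition states come next, starting at the carbon that carries the varied group. C6-C2 at the transition state of the methyl member, 2.77 Å, is longer than that bond at the transition state of the cyano member, 2.51 Å. Bond orders are Wiberg bond orders in the IAO basis, at B3LYP-D3(BJ)/def2-SVP. The share of its change in bond order that C6-C2 has made at the transition state of the cyano member, 22%, is larger than that at the transition state of the methyl member, 16%.

C1 carries a hydrogen and no varied group, and its partner C3 bears the methyl group of the alkyne. C1-C3 at the transition state of the cyano member, 2.04 Å, is longer than that bond at the transition state of the methyl member, 1.95 Å. C1-C3 has covered 49% of the way to its product bond order at the transition state of the methyl member, while C1-C3 has covered 44% of the way to its product bond order at the transition state of the cyano member.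

Inside each member, the two new bonds can also be set against each other. At the transition state of the methyl member, C1-C3 is further along than C6-C2, and at the transition state of the cyano member, C6-C2 is less advanced than C1-C3. As for the place of the saddle point along the path, the transition state is early in both members.

Where the step ends, the reaction energy in electronic energy between the separate, relaxed molecules of the two sides at ωB97M-V/def2-TZVP//B3LYP-D3(BJ)/def2-SVP in the gas phase for the cyano member, -32.3 kcal/mol, is higher than that for the methyl member, -38.3 kcal/mol.

Does the C1-C3 distance at the transition state go along with the barrier here?

In this pair the lower barrier in electronic energy above the separated molecules at ωB97M-V/def2-TZVP//B3LYP-D3(BJ)/def2-SVP in the gas phase goes with the shorter C1-C3 distance at the transition state.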